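Bonds to sort out in `FC(F)(F)[C:1]#[N+:6][O-:3].O=S(=O)(c1ccc(Cl)cc1)[C:8]#[N:4]>>O=S(=O)(c1ccc(Cl)cc1)[c:8]1[o:3][n:6][c:1](C(F)(F)F)[n:4]1`: C1-N4 and O3-C8 are the two that form, and C1-N6 and N4-C8 are the two triple bonds of the starting molecules that end up as ring bonds. The step drawn here, read from left to right, is a 1,3-dipolar cycloaddition of a nitrile oxide to a nitrile.

Now the molecules, for my own later reference. Left partner: the nitrile oxide, a chain of three atoms, C1, N6 and O3. C1 is triple-bonded to N6, N6 carries the formal positive charge, and O3, bonded to N6 alone, carries the formal negative charge. The trifluoromethyl group is attached to C1, and that carbon bears nothing else. Right partner: the nitrile, with C8 triple-bonded to N4. N4 is a terminal atom, bonded to C8 alone. C8 bears the sulfur of a sulfonyl group; that sulfur holds two doubly bonded oxygens and a benzene ring with a chlorine para to the sulfur. The sulfonyl group, the benzene ring and the trifluoromethyl group take no part in the bond changes. The N6-O3 bond is drawn as a single bond on both sides of the arrow. The pairing of the ends is carbon to nitrogen, C1 with N4, and oxygen to carbon, O3 with C8.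

New in the product: a neutral five-membered ring of C8, O3, N6, C1 and N4, with N4 now bonded to both carbons and O3 bonded to N6 and C8. The trifluoromethyl group stays on C1, the sulfonyl group stays on C8, and the formal charges on N6 and O3 are gone.

Both barriers are electronic energies in the gas phase, counted from the separated molecules, on geometries from B3LYP-D3(BJ)/def2-SVP. This step's barrier reads 14.7 kcal/mol at M06-2X/def2-TZVP and 11.9 kcal/mol at ωB97M-V/def2-TZVP, a move by -2.8 kcal/mol. For that change the class's median is -2.9 kcal/mol over 56 steps computed alike; eight of ten lie between -3.3 kcal/mol and -2.1 kcal/mol; this step lies inside that span. What to allow for on a next step of this class computed alike: 0.8 kcal/mol around the barrier at M06-2X/def2-TZVP with the class's median added, as in eight of ten or more of these steps. For this step the sum is 11.8 kcal/mol and the barrier at ωB97M-V/def2-TZVP 11.9 kcal/mol: 0.1 kcal/mol apart, within the allowance; with nothing added the two barriers lie 2.8 kcal/mol apart; this step is itself among the 56 steps counted.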